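Look at the bonds to be made and broken in `[F:3][C:1][F:4].CC[C:2]#[C:5]c1cccc(F)c1>>CC[C:2]1=[C:5](c2cccc(F)c2)[C@:1]1([F:3])[F:4]`: C1-C2 and C1-C5 are new on the right, and no bond on the left is gone. As drawn, from left to right, this step is an addition of a singlet carbene to an alkyne (a cyclopropene forms). On the left stand two molecules. The first, `[F:3][C:1][F:4]`, is difluorocarbene: C1 holds two fluorines, F3 and F4, and has bonds to nothing else. The second, `CC[C:2]#[C:5]c1cccc(F)c1`, is an internal alkyne, with C2 and C5 as its two alkyne carbons. C2 carries an ethyl group. C5 carries a phenyl ring, and that ring has one fluorine meta to the alkyne. Neither C2 nor C5 bears a hydrogen. On the right stands one molecule, `CC[C:2]1=[C:5](c2cccc(F)c2)[C:1]1([F:3])[F:4]`, with a three-membered carbon ring made of C1, C2 and C5. Every atom on the left ends up in this one product, with no by-product. C1 now has four bonds, two to fluorine and two to ring carbons. The link C2-C5, a triple bond in the alkyne, is a double bond in the ring, with the ethyl group at one end and the fluorinated phenyl ring at the other. The energies are electronic, in the gas phase; reaction energies are differences between the separate, relaxed molecules of the two sides; the two levels differ in how the energy is computed, not in the structures: the geometries are those of B3LYP-D3(BJ)/def2-SVP. The reaction energy of this step is -57.6 kcal/mol at B3LYP-D3(BJ)/def2-SVP, -50.8 kcal/mol at B3LYP-D3(BJ)/def2-TZVP; that is a shift of +6.8 kcal/mol. For this class (239 counted steps), the median shift is +8.1 kcal/mol, with eight of ten between +6.8 kcal/mol and +9.2 kcal/mol; among those counted, this step lies at the lower end of that span. With a further step of this class in hand, its reaction energy at B3LYP-D3(BJ)/def2-SVP plus 8.1 kcal/mol stands for the one at B3LYP-D3(BJ)/def2-TZVP, with a margin of 1.3 kcal/mol (how far that span reaches from its median); the margin tells how well the one level can stand in for the other in this class, not how accurate either is. For this step the rule yields -57.6 kcal/mol plus 8.1 kcal/mol, that is -49.5 kcal/mol; the value computed at B3LYP-D3(BJ)/def2-TZVP is -50.8 kcal/mol, a gap of 1.3 kcal/mol, inside the margin.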